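What barrier does this step have, `[N-:5]=[N+:1]=[O:2].CCOC(=O)C[C:7]#[CH:8]>>CCOC(=O)C[c:7]1[o:2][n:1][n:5][cH:8]1`, and what does it come to at each level of theory?

Let's begin with the ring of atoms in which the bonds change: at the saddle point, O2, N1, N5, C8 and C7 form a ring of five atoms. As drawn, from left to right, this step is a 1,3-dipolar cycloaddition of nitrous oxide to an alkyne. Now read the two ends of the step off the drawing. In `[N-:5]=[N+:1]=[O:2]` the chain runs N5, N1, O2, with a formal positive charge on N1 and a formal negative charge on N5. In `[CH:8]#[C:7]CC(=O)OCC`, C7 carries the methylene that leads to the ester group, and C8 is the terminal alkyne carbon with its hydrogen. Two bonds form, O2-C7 and N5-C8, and they join the ends of that chain to the two alkyne carbons. In `CCOC(=O)C[c:7]1[cH:8][n:5][n:1][o:2]1` the ring holds C7, O2, N1, N5 and C8, and the ester chain stands outside it on C7.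

The saddle point and the minima on both sides were optimised at B3LYP-D3(BJ)/def2-SVP, and every other level here is a single point on those geometries. Two questions stand open. How high does the saddle point lie at each level? And how large is the shift against the level of the geometries?

Let's turn to the energies. Unless something else is named, barriers are counted from the separated molecules and given in electronic energy, in the gas phase, at B3LYP-D3(BJ)/def2-SVP. For the saddle point, the calculation finds a barrier of 22.0 kcal/mol above the separated molecules, in electronic energy at B3LYP-D3(BJ)/def2-SVP in the gas phase. Between the two ends of the step stands a -47.6 kcal/mol reaction energy between the separate, relaxed molecules of the two sides, in electronic energy at B3LYP-D3(BJ)/def2-SVP in the gas phase.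

Now change the basis set alone and keep the structures, which brings us to B3LYP-D3(BJ)/def2-TZVP. This single point yields a barrier of 25.7 kcal/mol above the separated molecules, in electronic energy at B3LYP-D3(BJ)/def2-TZVP//B3LYP-D3(BJ)/def2-SVP in the gas phase. For the two ends of the step, it yields a -41.8 kcal/mol reaction energy between the separate, relaxed molecules of the two sides, in electronic energy at B3LYP-D3(BJ)/def2-TZVP//B3LYP-D3(BJ)/def2-SVP in the gas phase. Set against B3LYP-D3(BJ)/def2-SVP, B3LYP-D3(BJ)/def2-TZVP//B3LYP-D3(BJ)/def2-SVP raises the barrier, counted from the separated molecules, by 3.7 kcal/mol; both barriers are in electronic energy in the gas phase.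

Next comes a second functional on that basis set, M06-2X/def2-TZVP. Here the saddle point comes out with a barrier of 31.3 kcal/mol above the separated molecules, in electronic energy at M06-2X/def2-TZVP//B3LYP-D3(BJ)/def2-SVP in the gas phase. The two ends of the step show a -44.7 kcal/mol reaction energy between the separate, relaxed molecules of the two sides, in electronic energy at M06-2X/def2-TZVP//B3LYP-D3(BJ)/def2-SVP in the gas phase. Set against B3LYP-D3(BJ)/def2-SVP, M06-2X/def2-TZVP//B3LYP-D3(BJ)/def2-SVP raises the barrier, counted from the separated molecules, by 9.3 kcal/mol; both barriers are in electronic energy in the gas phase.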